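Note to self, groups first, in `CC1(C)Oc2ncnc(N)c2N=C1c1ccc(C23CCC[C:1](CC2)CC3)cc1.N#C[CH:5]=[CH2:9]>>CC1(C)Oc2ncnc(N)c2N=C1c1ccc([C@]23CCC[C@:1]([CH2:9][CH:5]C#N)(CC2)CC3)cc1`: C1 is a bridgehead carbon of the bicyclic cage, joined to three ring carbons and carrying the unpaired electron, and the aryl group sits on the other bridgehead carbon. C9 is the methylene end of the acrylonitrile, and its neighbour C5 bears the cyano group. C1-C9 forms and C9-C5 turns into a single bond, which puts the radical on C5. What happens here is an attack of a carbon radical on an alkene with an acceptor group.

The forecaster reasoned that the bridgehead C1 could not flatten and would stay pyramidal. It reasoned that this radical should be more reactive than an open-chain tertiary one, because little reorganisation would be needed to reach the tetrahedral product geometry. The step was expected to be strongly exothermic, since a sigma bond would replace a pi bond and a localised radical would become a stabilised one. The transition state should then be early, and the forming bond should be long there. The barrier should be low, yet the loss of some dispersion attraction between the partners should add to it.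

Now the saddle point. The optimised structure has a C1-C9 separation of 2.36 Å at the saddle point, beside C9-C5 at 1.35 Å at the transition state. On the forming bond, the forecast of 2.35 Å for C1-C9 was 0.01 Å too short. For the alkene bond, the picture to set beside this one has C9-C5 of length 1.33 Å at the path's reactant end. The other side of the step shows C1-C9 at 1.56 Å at the path's end, with C9-C5 measuring 1.49 Å in the path's last minimum.

Next, the energies. The zero is the partners' complex, in gas-phase electronic energy. OrbMol v2 (a neural network potential) supplied both energies and geometries. How high is the step? The calculation finds a 2.2 kcal/mol barrier. The blind forecast of 4.5 kcal/mol for the barrier ended up 2.3 kcal/mol too high. Where does the step come out? The step closes with a -27.6 kcal/mol reaction energy, from start to end of the path. The barrier starts from a single arrangement and conformer of the partners, and a lower one may exist. The potential imitates ωB97M-V/def2-TZVPD.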